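As drawn, the reactant `C=[C:3]=[C:4](C)[CH:7](N)[CH:5]=O` carries an allene whose middle carbon is C3. Its inner end, C4, bears a methyl group and is joined by a single bond to C7. C7 is a saturated carbon that holds an amino group, a hydrogen and the formyl carbon C5. In the product `C=[C:3]([CH:5]=O)/[C:4](C)=[CH:7]\N` the formyl group stands on C3 instead, and C7 has become the aminated end of a double bond to C4.

Comparison of the two drawings fixes the bookkeeping. C3-C5 forms. C5-C7 breaks. C4-C7 rises to a double bond, and C3-C4 drops to a single bond, while the terminal methylene group keeps its double bond to C3. The formyl group thus moves from C7 to C3 across C4, and the reacting atoms C3, C4, C7 and C5 make up a ring of four atoms at the transition state.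

The drawings leave several things open. How high is the barrier for such a shift? Where on the path does the transition state lie? Does the formyl carbon let go of C7 and take hold of C3 in one motion, or does one of these events run in front of the other?

Two conventions are needed for what comes next: the bond orders are of Wiberg's kind, in the IAO basis, and energies are given in electronic energy at B3LYP-D3(BJ)/def2-SVP in the gas phase, unless something else is named, and a barrier is counted from the minimum at the reactant end of the path.

The path is taken up at the reactant end, where the matter of interest is how the formyl carbon stands between its old partner and its new one. In the calculation, 1% into the stretch of the path in which the bonds change, the electronic energy at B3LYP-D3(BJ)/def2-SVP in the gas phase stands at 15.7 kcal/mol above the minimum at the reactant end of the path; C3-C5 is 2.59 Å long (bond order 0.06), C5-C7 is 1.60 Å long (0.87).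

The next thing to look at is the top of the profile and its place on the path. On that score, the transition state lies at 41% of the stretch of the path in which the bonds change. The climb to it comes out as a barrier of 47.8 kcal/mol in electronic energy above the minimum at the reactant end of the path at B3LYP-D3(BJ)/def2-SVP in the gas phase. A single-point evaluation on the same geometries yields a barrier of 53.1 kcal/mol in electronic energy above the minimum at the reactant end of the path at ωB97M-V/def2-TZVP//B3LYP-D3(BJ)/def2-SVP in the gas phase.

What remains on the far side is the product end, where the same two distances from C5 are the ones to inspect, along with the energy relative to the start. Computed there, 98% into the stretch of the path in which the bonds change, the electronic energy at B3LYP-D3(BJ)/def2-SVP in the gas phase stands at 0.8 kcal/mol below the minimum at the reactant end of the path; C3-C5 is 1.52 Å long (bond order 0.95), C5-C7 is 2.73 Å long (0.04).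

The question of sequence is settled by following the two bond orders through the whole stretch: along the path C3-C5 lags behind C5-C7.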